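The question is which bonds change in `FC(F)(F)c1ccc(/[CH:5]=[S+:4]/[O-:3])cc1.C[C:7]#[C:2]Br>>C[C:7]1=[C:2](Br)[C@@H:5](c2ccc(C(F)(F)F)cc2)[S:4][O:3]1` and how high the barrier of this step stands.

Two bonds have to be made: C5-C2 and O3-C7. No bond drawn on the left is broken on the right. C5-S4 drops to a single bond, and C2-C7 drops from a triple to a double bond. O3-S4 is drawn as a single bond on both sides of the arrow.

The sulfur partner, `FC(F)(F)c1ccc(/[CH:5]=[S+:4]/[O-:3])cc1`, offers a chain of three atoms. C5 is double-bonded to S4, and S4 is single-bonded to O3. As drawn, S4 bears a formal positive charge and O3 a formal negative charge. C5 also carries one hydrogen and a benzene ring with the trifluoromethyl group para to C5. The other partner, `C[C:7]#[C:2]Br`, is an alkyne: C7 bears a methyl group and C2 a bromine atom.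

The two ends of the chain are C5 and O3, and each of them takes one alkyne carbon. C5 joins C2, the carbon with the bromine atom. O3 joins C7, the carbon with the methyl group. S4 stands in the middle of the chain and makes no new bond.

The product, `C[C:7]1=[C:2](Br)[C@@H:5](c2ccc(C(F)(F)F)cc2)[S:4][O:3]1`, has a ring of five atoms, running C7, C2, C5, S4, O3 and back to C7. C2-C7 is the one double bond of that ring, with the methyl group still on C7 and the bromine atom still on C2. C5 is now a stereocentre with four different neighbours: hydrogen, the aryl ring, C2 and S4. The formal charges of the sulfur partner are gone from the product as drawn.

At the saddle point the reacting atoms form a ring of five atoms: C5, S4, O3, C7 and C2. How high is the barrier to that saddle point?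

Energies are electronic, at B3LYP-D3(BJ)/def2-SVP; the barrier is counted from the complex of the two partners; each number in a solvent rests on single points at the gas-phase geometries and is set against the gas phase; 0.5 kcal/mol or less counts as about the same.

The calculation gives this step a barrier of 17.3 kcal/mol in the gas phase.

For acetonitrile, the conductor-like model raises the barrier by 1.8 kcal/mol; SMD raises it by 0.9 kcal/mol.

For toluene, the conductor-like model raises the barrier by 1.0 kcal/mol; SMD raises it by 0.1 kcal/mol: the second counts as about the same as in the gas phase.

In the conductor-like model the barrier comes out 0.8 kcal/mol higher in acetonitrile than in toluene.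

The charges are IAO charges.

The labelled atoms are C5, S4 and O3 of the sulfur partner and C2 and C7 of the alkyne, and at them C5-C2 and O3-C7 form, C5-S4 drops to a single bond and C2-C7 drops to a double bond.

The labelled atoms bear 0.28 e less charge, whatever its sign, at the transition state than at the reactant end of the path.

Take 100 steps computed alike whose labelled atoms bear over 0.10 e less charge, signs aside, at the transition state: acetonitrile in the conductor-like model lowers the barrier in 31 of them, leaves it about the same in 35 and raises it in 34; this step is among the 34 with the higher barrier; in SMD acetonitrile raises this step's barrier.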